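On seeing `C[CH2:7][C:1](C)(C)[NH:2][NH:8]C` go to `C/[N:8]=[NH+:2]/[C-:1](C)C` and `CC`, the forecaster thought of a fragmentation in which the ethyl group would leave C1 and take H8 from N8 with it. Let us put the labelled scheme on the board: `C[NH:8][NH:2][C:1](C)(C)[CH2:7]C>>C/[N:8]=[NH+:2]/[C-:1](C)C.C[CH3:7]`. We read off the drawing that C1-C7 breaks, N8-H8 breaks and C7-H8 forms. The product `C/[N:8]=[NH+:2]/[C-:1](C)C` carries a formal negative charge on C1 and a formal positive charge on N2. At the transition state the reacting atoms form a ring of five atoms.

The forecaster reasoned that a strong carbon-carbon bond and a nitrogen-hydrogen bond are given up. It reasoned that only one carbon-hydrogen bond and a charge-separated pi system would come back in return. The forecaster argued that hydrogen transfer to a departing alkyl carbon in such a tight ring should suffer from poor orbital alignment. It thought that the ethyl group would have to behave as something between a radical and a carbanion. The two methyl groups on C1 and the lone pair on N2 were expected to help somewhat, but the forecaster judged that they could not offset the basic cost. A very high barrier was therefore expected.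

For the geometry, the forecaster expected C1-C7 to be heavily stretched, with the ethyl carbon largely detached. The hydrogen was expected to sit closer to N8 than to C7, with N8-H8 only moderately elongated. The forecaster judged the look of the transition state by the heavy-atom cleavage and the energetics, and it concluded that the transition state would be late.

The RGD1 data set reports no path followed from this saddle point at a DFT level; it assigned the saddle point to this reaction with a trained classifier. The saddle point and the energies are the set's: electronic energies at B3LYP-D3/TZVP in the gas phase, each side as the set optimised it, each molecule on its own. Ours, at B3LYP-D3(BJ)/def2-SVP on the set's geometries, are the bond orders (Wiberg, IAO basis) and the IAO charges.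

We begin with the carbon-carbon bond, and the optimised saddle point has C1-C7 measuring 2.52 Å at the transition state. The forecast of 2.50 Å for C1-C7 came out 0.02 Å too short, which counts as a hit. Next to it on the board goes the bond from nitrogen to hydrogen, where we find N8-H8 measuring 1.21 Å. On that length: the forecast of 1.20 Å for N8-H8 came out 0.01 Å too short, which counts as a hit. The new bond closes the ring of five, and the calculation shows C7-H8 measuring 1.52 Å.

How far has each bond come in bond order? We write down that C1-C7 stands at 67% of its change in bond order, and that N8-H8 stands at 38% of its change in bond order. For the forming bond, C7-H8 stands at 38% of its change in bond order. On average the three forming and breaking bonds stand at 48% of their change in bond order. Turning to the look of the transition state: the blind forecast that the transition state would be late does not hold: the saddle point is central.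

Now the energies. For the products we have a reaction energy that comes to 26.5 kcal/mol. The way back has a 37.0 kcal/mol reverse barrier above the separate products. In the forward direction the calculation gives a 63.5 kcal/mol barrier above the reactant. As for its height, the blind forecast of 95.0 kcal/mol for the barrier came out 31.5 kcal/mol too high.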